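`F[C@@H:6]1[CH:4]=[CH:8][O:7]1`

The bonds to be made and broken lie among O7, C6, C4 and C8 in `F[C@@H:6]1[CH:4]=[CH:8][O:7]1>>F/[CH:6]=[CH:4]/[CH:8]=[O:7]`. The step drawn here, read from left to right, is a four-electron ring opening of a 2H-oxete. On the left stands `F[C@@H:6]1[CH:4]=[CH:8][O:7]1`, a four-membered ring of one oxygen and three carbons. O7 is joined by single bonds to C6 and C8, and the double bond of the ring joins C8 to C4. C6 is the saturated ring carbon, a stereocentre as drawn, and carries one fluorine and one hydrogen; C4 and C8 carry one hydrogen each. On the right stands `[O:7]=[CH:8]/[CH:4]=[CH:6]/F`, an open-chain unsaturated aldehyde, with the aldehyde group at C8 and the fluorine on C6 at the other end of the chain, trans to C8 across the double bond. O7-C6 breaks. C4-C6 rises to a double bond, O7-C8 rises to a double bond, and C8-C4 drops to a single bond. Electronic energies in the gas phase are used throughout; one set of geometries, optimised at B3LYP-D3(BJ)/def2-SVP, serves both levels; each reaction energy is taken between the reactant and the product, each at its lowest located minimum. From B3LYP-D3(BJ)/def2-SVP to ωB97M-V/def2-TZVP this step's reaction energy goes from -26.8 kcal/mol to -22.4 kcal/mol: a shift of +4.4 kcal/mol. Among the 319 steps counted for this class, the shift has its median at +4.3 kcal/mol; +2.6 kcal/mol to +5.8 kcal/mol holds eight of ten; this step is among those counted and lies inside that span. Given a further step of the class, the estimate of the reaction energy at ωB97M-V/def2-TZVP is the value at B3LYP-D3(BJ)/def2-SVP plus 4.3 kcal/mol, give or take 1.7 kcal/mol, that span's farthest reach from its median; what the margin covers is the shift's spread among the counted steps, not the error of either level. Worked on this step, -26.8 kcal/mol plus 4.3 kcal/mol makes -22.5 kcal/mol; the value computed at ωB97M-V/def2-TZVP is -22.4 kcal/mol, 0.1 kcal/mol away, inside the margin.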